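In the step `C[C:8]1=[C:9](Br)[C@@H:5]2[O:2][C:1](=O)[C@@:3]1(C(F)(F)F)[CH:7]=[CH:11]2>>O=[C:1]=[O:2].C[c:8]1[c:3](C(F)(F)F)[cH:7][cH:11][cH:5][c:9]1Br`, a trifluoromethyl group sits on C3 and a hydrogen on C5, the two bridgehead carbons of the reactant. As drawn, from left to right, this step is a retro-Diels-Alder loss of carbon dioxide from the bicyclic adduct of a 2-pyrone and an alkyne. Three bridges of two atoms each join these bridgeheads in `C[C:8]1=[C:9](Br)[C@H:5]2[CH:11]=[CH:7][C@:3]1(C(F)(F)F)[C:1](=O)[O:2]2`. One is the lactone bridge: C1, which carries a carbonyl oxygen, is bonded to C3, and O2 is bonded to C1 and to C5. The second is the double bond between C8 and C9, with C8 bearing a methyl group and standing next to C3, and C9 bearing a bromine atom and standing next to C5. The third is the double bond between C7 and C11, each carbon with one hydrogen, C7 bonded to C3 and C11 bonded to C5. Any two bridges close a six-membered ring with the bridgeheads. Two bonds break, C3-C1 and C5-O2, and the lactone bridge leaves the ring system. In the departing unit, O2-C1 rises to a double bond, and with the carbonyl oxygen C1 and O2 make up `O=C=O`. In the remaining ring of six carbons, C3-C7, C3-C8, C5-C9 and C11-C5 gain double-bond character, while C8-C9 and C7-C11 give up their drawn double bonds. The new ring of `C[c:8]1[c:9](Br)[cH:5][cH:11][cH:7][c:3]1C(F)(F)F` is a benzene ring, in which C3 bears the trifluoromethyl group as its one substituent and C5 its hydrogen. Electronic energies in the gas phase, barriers from the reactant at its lowest located minimum; both levels on geometries from B3LYP-D3(BJ)/def2-SVP. -1.8 kcal/mol: by so much this step's barrier moves from B3LYP-D3(BJ)/def2-SVP, 15.9 kcal/mol, to B3LYP-D3(BJ)/def2-TZVP, 14.1 kcal/mol. Its class, 357 steps computed alike, has a median of -1.6 kcal/mol for that change, with eight of ten from -2.0 kcal/mol to -1.3 kcal/mol: this step lies inside that span. What carries over to a next step computed alike is the barrier at B3LYP-D3(BJ)/def2-SVP plus the class's median, with an allowance of 0.4 kcal/mol, as an estimate of the barrier at B3LYP-D3(BJ)/def2-TZVP: of the steps counted, eight of ten or more bear that out. Two distances for this step: 1.8 kcal/mol between its barriers at B3LYP-D3(BJ)/def2-SVP and at B3LYP-D3(BJ)/def2-TZVP as they stand, 0.2 kcal/mol once the median is added (14.3 kcal/mol): the latter is within the allowance. This step is itself among the 357 steps counted.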